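An ester group on one carbon, a trifluoromethyl group on another and a methyl group on a nitrogen sit at the reacting atoms of `COC(=O)[C:2]#[N+:6][N-:8]C.FC(F)(F)[C:4]#[CH:9]>>COC(=O)[c:2]1[n:6][n:8](C)[cH:9][c:4]1C(F)(F)F`. The step drawn here, read from left to right, is a 1,3-dipolar cycloaddition of a nitrile imine to an alkyne.

The nitrile imine is an open chain of three reacting atoms, C2, N6 and N8. C2 carries the methyl ester group through its carbonyl carbon and is drawn with a triple bond to N6, which has no substituent and bears a formal positive charge. N8 is joined to N6 by a single bond as drawn, carries the methyl group and bears a formal negative charge. The alkyne is terminal: its triple bond is C4-C9, with the trifluoromethyl group on C4 and a single hydrogen on C9.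

Two bonds form in the step. The new bond C2-C4 links the ester-bearing carbon of the nitrile imine to the trifluoromethyl-bearing carbon of the alkyne. The new bond N8-C9 links the methylated nitrogen to the terminal carbon. At the saddle point, the reacting atoms form a ring of five atoms. In a Kekulé drawing of the product, C2-N6 and C4-C9 each drop to a double bond, and the formal charges are gone. The product is a neutral pyrazole whose ring is new, with the ester and trifluoromethyl groups on neighbouring ring carbons, C2 and C4, and with C9 still bearing its hydrogen.

On geometries from B3LYP-D3(BJ)/def2-SVP throughout: electronic energies in the gas phase, with barriers from the complex of the two partners. Counted from the separated molecules this step's barrier at B3LYP-D3(BJ)/def2-SVP is 0.7 kcal/mol: the two first bind to a complex 8.4 kcal/mol below them, and it is from that complex that the climb to the saddle point starts; so the barriers here count from it. The depth of the complex is no sharp number here: in a double-zeta basis close partners borrow each other's basis functions, and that lowers both the complex and the transition state by a few kcal/mol against the separated molecules. This step's barrier is 9.1 kcal/mol at B3LYP-D3(BJ)/def2-SVP and 10.2 kcal/mol at ωB97M-V/def2-TZVP: it moves by +1.1 kcal/mol. The 153 steps of its class computed alike show +1.8 kcal/mol in the median for that change, eight of ten between +0.7 kcal/mol and +2.9 kcal/mol: this step lies inside that span. What to allow for on a next step of this class computed alike: 1.1 kcal/mol around the barrier at B3LYP-D3(BJ)/def2-SVP with the class's median added, as in eight of ten or more of these steps. This step's own sum, 10.9 kcal/mol, misses its barrier at ωB97M-V/def2-TZVP by 0.7 kcal/mol: within the allowance; without the median added the miss is 1.1 kcal/mol; this step is one of the 153 steps counted.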